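How far does the barrier of the step `C1CC1[N+:8](=[CH2:3])[O-:5].c1cc(C[C:4]#[CH:7])co1>>c1cc(C[C:4]2=[CH:7][O:5][N:8](C3CC3)[CH2:3]2)co1` differ from level to level on one set of optimised structures?

At the saddle point the reacting atoms form a ring of five atoms: C3, N8, O5, C7 and C4. As drawn, from left to right, this step is a 1,3-dipolar cycloaddition of a nitrone to an alkyne. On the left, C3 is a methylene carbon doubly bonded to N8. N8 carries the formal positive charge and a cyclopropyl group, and O5, bonded to N8, carries the formal negative charge. In the other molecule, C4 and C7 are joined by a triple bond. C7 bears a hydrogen, and C4 bears a methylene group that links it to a furan ring. Two bonds form, C3-C4 and O5-C7, and they close the ring of the product, which holds C3, C4, C7, O5 and N8. C3-N8 drops to a single bond, and C4-C7 is drawn double in the product. N8 keeps its cyclopropyl group, and the furan ring stays on its methylene link.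

How high is the barrier of this step, and what does a change of level do to it? The saddle point and the minima on both sides were optimised at B3LYP-D3(BJ)/def2-SVP, and each other level in this answer is a single point on those geometries. Here the level is B3LYP-D3(BJ)/def2-SVP in the gas phase, energies are told in electronic energy and a barrier is measured from the separated molecules, save where something else is named.

Start with the single point that keeps the basis set of the optimisation: from B3LYP-D3(BJ)/def2-SVP to B3LYP/def2-SVP//B3LYP-D3(BJ)/def2-SVP the barrier, counted from the separated molecules, rises by 8.4 kcal/mol; both barriers are in electronic energy in the gas phase. Next comes a level with another functional and another basis set: from B3LYP-D3(BJ)/def2-SVP to M06-2X/6-311+G(d,p)//B3LYP-D3(BJ)/def2-SVP the barrier, counted from the separated molecules, rises by 4.5 kcal/mol; both barriers are in electronic energy in the gas phase. That basis set then appears with a third functional: from B3LYP-D3(BJ)/def2-SVP to ωB97X-D/6-311+G(d,p)//B3LYP-D3(BJ)/def2-SVP the barrier, counted from the separated molecules, rises by 4.9 kcal/mol; both barriers are in electronic energy in the gas phase. The final single point keeps this third functional and changes the basis set: from B3LYP-D3(BJ)/def2-SVP to ωB97X-D/def2-TZVP//B3LYP-D3(BJ)/def2-SVP the barrier, counted from the separated molecules, rises by 6.5 kcal/mol; both barriers are in electronic energy in the gas phase.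

Now the barriers themselves, in the same order. The optimised saddle point has a barrier of 9.0 kcal/mol in electronic energy above the separated molecules at B3LYP-D3(BJ)/def2-SVP in the gas phase. The first single point gives a barrier of 17.4 kcal/mol in electronic energy above the separated molecules at B3LYP/def2-SVP//B3LYP-D3(BJ)/def2-SVP in the gas phase. The second brings a barrier of 13.5 kcal/mol in electronic energy above the separated molecules at M06-2X/6-311+G(d,p)//B3LYP-D3(BJ)/def2-SVP in the gas phase. For the third, the step has a barrier of 13.9 kcal/mol in electronic energy above the separated molecules at ωB97X-D/6-311+G(d,p)//B3LYP-D3(BJ)/def2-SVP in the gas phase. The final single point yields a barrier of 15.5 kcal/mol in electronic energy above the separated molecules at ωB97X-D/def2-TZVP//B3LYP-D3(BJ)/def2-SVP in the gas phase.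

And what separates the two sides of the step? The optimised minima have a reaction energy that comes to -49.8 kcal/mol in electronic energy between the separate, relaxed molecules of the two sides at B3LYP-D3(BJ)/def2-SVP in the gas phase. The first single point gives a reaction energy that comes to -43.8 kcal/mol in electronic energy between the separate, relaxed molecules of the two sides at B3LYP/def2-SVP//B3LYP-D3(BJ)/def2-SVP in the gas phase. The second brings a reaction energy that comes to -48.8 kcal/mol in electronic energy between the separate, relaxed molecules of the two sides at M06-2X/6-311+G(d,p)//B3LYP-D3(BJ)/def2-SVP in the gas phase. For the third, the step has a reaction energy that comes to -49.5 kcal/mol in electronic energy between the separate, relaxed molecules of the two sides at ωB97X-D/6-311+G(d,p)//B3LYP-D3(BJ)/def2-SVP in the gas phase. The final single point yields a reaction energy that comes to -48.9 kcal/mol in electronic energy between the separate, relaxed molecules of the two sides at ωB97X-D/def2-TZVP//B3LYP-D3(BJ)/def2-SVP in the gas phase.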